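`CC(C)Oc1ccc(-[n:2]2[n:9][n:6][c:8](C)[n:7]2)cc1`

Both reactants carry the same core: a five-membered ring of four nitrogens and one carbon, with N2, N9, N6, C8 and N7 in sequence around it. C8 bears a methyl group and N2 bears a benzene ring. Para to N2, that ring carries the one group that differs: an isopropoxy group in `Cc1nnn(-c2ccc(OC(C)C)cc2)n1` and a 3-chlorophenyl group in `Cc1nnn(-c2ccc(-c3cccc(Cl)c3)cc2)n1`. The isopropoxy member reacts as `CC(C)Oc1ccc(-[n:2]2[n:9][n:6][c:8](C)[n:7]2)cc1>>CC(C)Oc1ccc([N-:2][N+:7]#[C:8]C)cc1.[N:6]#[N:9]`. C8-N6 and N2-N9 both break, N6 and N9 leave as dinitrogen, and C8, N7 and N2 remain as an open chain. N2 ends with a formal negative charge, N7 with a formal positive charge, and a triple bond joins C8 and N7. The varied group stands on no atom that loses a bond and on none next to one; the benzene ring separates it from N2.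

From the structures one would expect N2 to take on anionic character in the transition state and to spread it into the attached benzene ring. The forecaster reasoned that a para group that accepts electron density should stabilise this developing charge and lower the barrier. It expected the 3-chlorophenyl group to accommodate the charge through conjugation and the inductive pull of the chlorine. It expected the isopropoxy group to push electron density toward N2 and so to raise the barrier. The forecaster concluded that the 3-chlorophenyl member would have the lower barrier. The forecaster thought that a para group would act only through the aryl ring on one end of the breaking system, and it guessed the size of the gap from that.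

The level is ωB97M-V/def2-TZVP//B3LYP-D3(BJ)/def2-SVP in the gas phase and the energies are given in electronic energy, unless something else is named; a barrier is counted from the minimum at the reactant end of the path. The blind forecast that the 3-chlorophenyl member would have the lower barrier holds: the barrier in electronic energy above the minimum at the reactant end of the path at ωB97M-V/def2-TZVP//B3LYP-D3(BJ)/def2-SVP in the gas phase for the isopropoxy member, 48.0 kcal/mol, is higher than that for the 3-chlorophenyl member, 46.5 kcal/mol. On the size of the gap, the blind forecast of 1.5 kcal/mol for the gap by which the 3-chlorophenyl member would lie below the other, both barriers taken in electronic energy above the minimum at the reactant end of the path at ωB97M-V/def2-TZVP//B3LYP-D3(BJ)/def2-SVP in the gas phase, came out exactly right, which counts as a hit. From one member to the other, the barrier in electronic energy above the minimum at the reactant end of the path at ωB97M-V/def2-TZVP//B3LYP-D3(BJ)/def2-SVP in the gas phase of the isopropoxy member lies 1.5 kcal/mol above that of the 3-chlorophenyl member.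

The next questions concern the transition state of each member. The aryl ring stands on N2. The next bond to ask about is N2-N9, and then C8-N6. Bond orders are Wiberg bond orders in the IAO basis, at B3LYP-D3(BJ)/def2-SVP. For these two bonds, the two members are about the same in the C8-N6 distance, the N2-N9 distance, the share of its change in bond order that C8-N6 has made and the share of its change in bond order that N2-N9 has made, all at the transition state. As for the position along the path, the transition state is late in both members.

Where each path ends is the next matter. The reaction energy in electronic energy between the minima at the two ends of the path at ωB97M-V/def2-TZVP//B3LYP-D3(BJ)/def2-SVP in the gas phase for the isopropoxy member, 22.5 kcal/mol, is higher than that for the 3-chlorophenyl member, 19.9 kcal/mol. The optimised structures carry energies of their own, among them a barrier for the isopropoxy member of 40.1 kcal/mol in electronic energy above the minimum at the reactant end of the path at B3LYP-D3(BJ)/def2-SVP in the gas phase. Next to it stands a barrier for the 3-chlorophenyl member of 38.7 kcal/mol in electronic energy above the minimum at the reactant end of the path at B3LYP-D3(BJ)/def2-SVP in the gas phase.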